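Notes to self, starting at the reactant end, where the two partners are still two separate molecules. One is `C/[CH:1]=[N+:6](/C)[O-:9]`: C1 is double-bonded to N6, N6 carries the formal positive charge and a methyl group, and O9 sits on N6 with the formal negative charge. The other is `NC(=O)[CH:7]=[CH2:3]`: a double bond between C3, the methylene end, and C7, which bears the primary amide group. The product is `C[C@H:1]1[N:6](C)[O:9][C@H:7](C(N)=O)[CH2:3]1`, a ring of five atoms as drawn, made of C1, N6, O9, C7 and C3.

Reading the change off the drawings. C1-C3 forms. O9-C7 forms. C1-N6 drops to a single bond, and C3-C7 drops to a single bond as well. N6 and O9 stay joined by a single bond in both drawings, and the formal charges on them are gone in the product. At the transition state the reacting atoms form a ring of five atoms, and the calculation has it as endo, with the amide carbonyl group s-cis to the reacting C3-C7 double bond.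

Questions to carry along the path. Does the path run through in one go, or is there a stop on the way? Where along the bond changes does the transition state lie? Which of the two new bonds has come further there? How high is the climb?

Conventions, so that I can still read these notes later: energies are given in electronic energy at B3LYP-D3(BJ)/def2-SVP in the gas phase, unless something else is named, and a barrier is counted from the complex of the two partners. Also, by bond order is meant the Wiberg bond order in the IAO basis, by charge the IAO charge.

On the overall form of the profile, the path has a single stage. The thing to watch is then the pair of closing distances, carbon to carbon on one side of the ring and oxygen to carbon on the other.

Top of the profile. What to look at here is how close C1 stands to C3, how close O9 stands to C7, and what bond order each contact has: at 46% of the stretch of the path in which the bonds change the electronic energy at B3LYP-D3(BJ)/def2-SVP in the gas phase is 13.7 kcal/mol above the complex of the two partners, with C1-C3 at 2.05 Å (bond order 0.47), O9-C7 at 2.21 Å (0.30). As for its location, the transition state comes at 46% of the stretch of the path in which the bonds change, and judged by how far the bond changes have come, the transition state is early. Comparing the two contacts, at the transition state, C1-C3 is further along than O9-C7.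

Each new bond also has its own midpoint on the path. For the carbon-carbon one, C1-C3 reaches half of its change at 47% of the stretch of the path in which the bonds change. For the oxygen-carbon one, O9-C7 reaches half of its change at 63% of that stretch.

The height of the climb, then. The path's own level yields a barrier in electronic energy above the complex of the two partners at B3LYP-D3(BJ)/def2-SVP in the gas phase that comes to 13.7 kcal/mol. A single-point energy on the same geometries yields a barrier in electronic energy above the complex of the two partners at ωB97M-V/def2-TZVP//B3LYP-D3(BJ)/def2-SVP in the gas phase that comes to 17.9 kcal/mol.

Next, the product end. What to look at is whether both ring bonds now have the lengths of ordinary single bonds, and where the energy stands relative to the starting complex: at 97% of the stretch of the path in which the bonds change the electronic energy at B3LYP-D3(BJ)/def2-SVP in the gas phase is 11.7 kcal/mol below the complex of the two partners, with C1-C3 at 1.57 Å (bond order 0.95), O9-C7 at 1.61 Å (0.83).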